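Let us put the ring in which the bonds change on the board, and to find it we draw the step: `Cl[C:3]1=[CH:5][CH:9]=[CH:6]CC1.CC(=O)[C:4]#[CH:8]>>CC(=O)[C:4]1=[CH:8][C@@H:6]2CC[C@@:3]1(Cl)[CH:5]=[CH:9]2`. Walking round from the carbon that carries the chlorine, we pass C3, C5, C9, C6, C8 and C4 and come back to C3; at the saddle point these reacting atoms form a ring of six atoms.

On the left, C3 carries the chlorine and is double-bonded to C5, C9 is double-bonded to C6, and C4 carries the acetyl group at one end of the triple bond to C8. Two bonds form, C3-C4 and C6-C8. C5-C9 rises to a double bond, C3-C5 and C9-C6 each drop to a single bond, and the triple bond C4-C8 becomes a double bond in the product. The step drawn here, read from left to right, is a Diels-Alder reaction with an alkyne as the dienophile. Turning an acyl group about its bond to the alkyne carbon can give more than one saddle point, and only one of them is given here, so its barrier is not shown to be the lowest; in a check of twelve reactions of ester and ketone alkynes (b3lyp-d3bj with def2-svp, three starts each, one group turned) two or three were found, the next about as high as the lowest on ten.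

We have two questions for this saddle point. How high does it stand? And how far does that number differ from level to level?

We take the saddle point and the minima on both sides from an optimisation at B3LYP-D3(BJ)/def2-SVP, and every other level here is a single point on those structures. The level is B3LYP-D3(BJ)/def2-SVP in the gas phase, the energies are given in electronic energy and a barrier is counted from the separated molecules, unless something else is named.

We go through the levels one at a time, one basis set and then one functional after another. Our first entry on the board is a barrier of 7.9 kcal/mol in electronic energy above the separated molecules at B3LYP-D3(BJ)/def2-SVP in the gas phase. Beside it we write a barrier of 18.1 kcal/mol in electronic energy above the separated molecules at B3LYP/6-31G(d)//B3LYP-D3(BJ)/def2-SVP in the gas phase. For the next basis set we have a barrier of 12.1 kcal/mol in electronic energy above the separated molecules at B3LYP-D3(BJ)/def2-TZVP//B3LYP-D3(BJ)/def2-SVP in the gas phase. Turning to a second functional on that basis set, we write a barrier of 9.8 kcal/mol in electronic energy above the separated molecules at PBE0-D3(BJ)/def2-TZVP//B3LYP-D3(BJ)/def2-SVP in the gas phase. A third functional on that basis set brings a barrier of 18.0 kcal/mol in electronic energy above the separated molecules at ωB97X-D/def2-TZVP//B3LYP-D3(BJ)/def2-SVP in the gas phase.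

Now the reaction energies, in the same order. We begin with a -51.2 kcal/mol reaction energy in electronic energy between the separate, relaxed molecules of the two sides at B3LYP-D3(BJ)/def2-SVP in the gas phase. Beside it stands a -40.7 kcal/mol reaction energy in electronic energy between the separate, relaxed molecules of the two sides at B3LYP/6-31G(d)//B3LYP-D3(BJ)/def2-SVP in the gas phase. The next basis set brings a -42.3 kcal/mol reaction energy in electronic energy between the separate, relaxed molecules of the two sides at B3LYP-D3(BJ)/def2-TZVP//B3LYP-D3(BJ)/def2-SVP in the gas phase. The second functional has a -53.5 kcal/mol reaction energy in electronic energy between the separate, relaxed molecules of the two sides at PBE0-D3(BJ)/def2-TZVP//B3LYP-D3(BJ)/def2-SVP in the gas phase. The third functional has a -47.4 kcal/mol reaction energy in electronic energy between the separate, relaxed molecules of the two sides at ωB97X-D/def2-TZVP//B3LYP-D3(BJ)/def2-SVP in the gas phase.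

Back to the barrier, then: how large is each gap to the level of the geometry? With B3LYP-D3(BJ)/def2-SVP as the reference, B3LYP/6-31G(d)//B3LYP-D3(BJ)/def2-SVP gives a barrier, counted from the separated molecules, that is 10.2 kcal/mol higher, in electronic energy in the gas phase. For the next basis set, with B3LYP-D3(BJ)/def2-SVP as the reference, B3LYP-D3(BJ)/def2-TZVP//B3LYP-D3(BJ)/def2-SVP gives a barrier, counted from the separated molecules, that is 4.2 kcal/mol higher, in electronic energy in the gas phase. On to the second functional, with B3LYP-D3(BJ)/def2-SVP as the reference, PBE0-D3(BJ)/def2-TZVP//B3LYP-D3(BJ)/def2-SVP gives a barrier, counted from the separated molecules, that is 1.9 kcal/mol higher, in electronic energy in the gas phase. And for the third functional, with B3LYP-D3(BJ)/def2-SVP as the reference, ωB97X-D/def2-TZVP//B3LYP-D3(BJ)/def2-SVP gives a barrier, counted from the separated molecules, that is 10.1 kcal/mol higher, in electronic energy in the gas phase.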